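The forecaster in this case worked from structures alone: it saw the reactants, the product, the bonds that change, and the level and medium of the calculation, and it saw no energy, length, charge or bond order from that calculation. The reaction, drawn with its labels, is `C=C/[CH:2]=[N+:9](\C)[CH2-:8].C/[CH:5]=[CH:7]/CC#N>>C=C[C@@H:2]1[N:9](C)[CH2:8][C@@H:5](C)[C@@H:7]1CC#N`. As drawn, from left to right, this step is a 1,3-dipolar cycloaddition of an azomethine ylide to an alkene. Partner A is `C=C/[CH:2]=[N+:9](/[CH2-:8])C`, which bears C2, C8 and N9, and partner B is `C/[CH:5]=[CH:7]/CC#N`, which bears C5 and C7.

In partner A, C2 is doubly bonded to N9 and bears a vinyl group, N9 bears a methyl group, and C8 is a methylene end. As drawn, N9 carries a positive formal charge and C8 a negative one. In partner B, C5 and C7 share a double bond, C5 bears a methyl group and C7 bears a cyanomethyl group. Two bonds form, C2-C7 and C8-C5, and a ring of five atoms closes through N9. C2-N9 drops to a single bond, and C7-C5 drops to a single bond.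

The forecaster reasoned that the cyano group stood one carbon away from the alkene and would withdraw electron density only weakly. It expected the methyl group on C5 to donate mildly. The forecaster concluded that the alkene would be activated in neither direction and that the frontier orbitals would pair without special advantage. The forecaster thought that the high reactivity of the dipole would offset this, and it guessed a figure for the barrier on that footing. The forecaster reasoned that the bare methylene end C8 would carry the larger share of negative charge and would therefore make the shorter contact with the alkene. It expected the vinyl group to delocalize the charge on C2 and the cyanomethyl branch on C7 to need accommodating, which should leave C2-C7 the longer contact. The forecaster pictured a partial ring closure with bond formation still short of completion, and it concluded that the transition state should be central.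

The calculation locates a saddle point with a single imaginary frequency of 318i cm-1, and the path runs in one stage. How high does that saddle point stand? Unless the sentence names something else, read every energy as electronic energy at ωB97M-V/def2-TZVP on geometries from B3LYP-D3(BJ)/def2-SVP in the gas phase and every barrier as measured from the complex of the two partners. One set of structures, the saddle point and the minima on both sides as optimised at B3LYP-D3(BJ)/def2-SVP, gives a barrier in electronic energy above the complex of the two partners in the gas phase of 6.4 kcal/mol at B3LYP-D3(BJ)/def2-SVP, 8.3 kcal/mol at B3LYP-D3(BJ)/def2-TZVP, 7.7 kcal/mol at M06-2X/6-311+G(d,p), 8.5 kcal/mol at ωB97X-D/6-311+G(d,p) and 8.1 kcal/mol at ωB97M-V/def2-TZVP. The blind forecast of 17.0 kcal/mol for the barrier in electronic energy above the complex of the two partners at ωB97M-V/def2-TZVP//B3LYP-D3(BJ)/def2-SVP in the gas phase proved 8.9 kcal/mol too high. Beyond the saddle point the path runs on to the product, with a -54.3 kcal/mol reaction energy at ωB97M-V/def2-TZVP//B3LYP-D3(BJ)/def2-SVP in the gas phase, in electronic energy, between the minima at the two ends of the path.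

The geometry of the saddle point comes next. The optimised structure has C2-C7 measuring 2.59 Å at the transition state. The forecast of 2.40 Å for C2-C7 proved 0.19 Å too short. The other new contact appears with C8-C5 measuring 2.26 Å. The forecast of 2.20 Å for C8-C5 proved 0.06 Å too short, which counts as a hit. For scale, the path closes with C2-C7 measuring 1.59 Å at the product end of the path and C8-C5 measuring 1.54 Å.

Turning to the frontier orbitals, partner A has the HOMO of partner A at -4.2 eV at B3LYP-D3(BJ)/def2-SVP, and partner B has the LUMO of partner B at 0.1 eV at B3LYP-D3(BJ)/def2-SVP. The gap from the HOMO of partner B to the LUMO of partner A at B3LYP-D3(BJ)/def2-SVP, 6.4 eV, is larger than the gap from the HOMO of partner A to the LUMO of partner B at B3LYP-D3(BJ)/def2-SVP, 4.2 eV. Electron flow between the partners can then be read from the charges, and bond orders are Wiberg bond orders in the IAO basis and charges are IAO charges, at B3LYP-D3(BJ)/def2-SVP. Across the pair, partner A has given up 0.13 e of charge at the transition state, and partner B has taken up 0.13 e of charge at the transition state.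

Each partner also pays for the shape it adopts at the saddle point. The electronic distortion energy of partner B at B3LYP-D3(BJ)/def2-SVP in the gas phase, 9.3 kcal/mol, is larger than that of partner A, 7.0 kcal/mol. Against those costs stands an electronic interaction energy of -21.2 kcal/mol between the two distorted partners at the transition state at B3LYP-D3(BJ)/def2-SVP in the gas phase.

How far have the two new bonds come at this point? The saddle point carries a C2-C7 bond order of 0.22 at the transition state and a C8-C5 bond order of 0.33. In terms of progress, the two forming bonds have made 28% of their change in bond order on average. As to the position of the transition state along the path, the blind forecast that the transition state would be central does not hold: this is an early transition state.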